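We write the bonds of this step under the drawing, `[cH:1]1[nH]c2c(c(cc(c2C(N/N=C/c2cccs2)=O)OC)OC)[c:5]1-c1ccc(cc1)Cl.[CH3:8]>>c1(OC)c2[C:5](c3ccc(Cl)cc3)[C@H:1](Nc2c(C(=O)N/N=C/c2sccc2)c(c1)OC)[CH3:8]`. C1-C8 is the one bond that forms, and none breaks. C5-C1 drops to a single bond.

Let us read the neighbours of these atoms. C8 is the carbon of the methyl radical, with its three hydrogens. In the substrate, C1 carries one hydrogen and is bonded to the ring nitrogen, which bears a hydrogen of its own. C5 carries the chlorophenyl ring and is bonded to a carbon of the fused benzene ring. That benzene ring holds two methoxy groups and the acyl hydrazone side chain with its thiophene. In the product, C1 has four neighbours: its hydrogen, the new methyl group, the nitrogen and C5. C5 has three neighbours and no hydrogen, and it is drawn as the radical centre.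

The change drawn is an attack of a small carbon radical on a carbon of a five-membered aromatic ring.

How far apart are C1 and C8 in the transition structure? And how long is C5-C1 there? The optimised structure shows a C1-C8 separation of 2.24 Å in the transition structure, and the product has C1-C8 at 1.53 Å in the path's last minimum. For the ring bond, we set three pictures side by side: a C5-C1 distance of 1.36 Å at the reactant end of the path, a C5-C1 distance of 1.39 Å at the saddle and a C5-C1 distance of 1.51 Å at the path's end.

Now for the energies: the zero is the isolated molecules, in gas-phase electronic energy. OrbMol v2 (a neural network potential) yielded both geometries and energies. How high is the climb for the substrate and the methyl radical? We read a barrier of 7.0 kcal/mol. And where do the two sides stand against each other? For the whole step we write down a -28.0 kcal/mol reaction energy between the separated, relaxed molecules of the two sides. The path started from one initial conformer. The potential approximates ωB97M-V/def2-TZVPD. The energy of the separated reactants was raised by four tenths of a kcal/mol, a shift fitted to DFT on related steps.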